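The 4-bromophenyl member: `C=C/[CH:7]=[CH:6]\[CH:4]=[CH:1]/[CH2:2]c1ccc(Br)cc1>>C=C[CH2:7]/[CH:6]=[CH:4]\[CH:1]=[CH:2]\c1ccc(Br)cc1`

The cyclobutyl member: `C=C/[CH:7]=[CH:6]\[CH:4]=[CH:1]/[CH2:2]C1CCC1>>C=C[CH2:7]/[CH:6]=[CH:4]\[CH:1]=[CH:2]\C1CCC1`

Read from left to right, both reactions drawn here are of one class: each is a [1,5]-sigmatropic hydrogen shift.

A single group separates the two structures: the 4-bromophenyl member carries a benzene ring on C2, with bromine para to the chain, and the cyclobutyl member carries a four-membered carbocycle on C2, attached through a ring carbon. The rest of the drawing is shared. Each reactant is an open chain of seven carbons with three carbon-carbon double bonds: a terminal vinyl unit attached to C7, a cis double bond between C7 and C6, and a cis double bond between C4 and C1. C2 is a methylene carbon that holds H2 and the group. In both reactions H2 passes along the span C2, C1, C4, C6, C7: H2-C2 breaks and H2-C7 forms in the same step. Within that span, C2-C1 rises to a double bond, C1-C4 drops to a single bond, C4-C6 rises to a double bond and C6-C7 drops to a single bond. The group therefore stands directly on an atom that loses a bond, at the end of the span opposite C7. Each product is again a triene: C7 is now a methylene carbon linking the untouched vinyl unit to a conjugated diene, with a cis double bond at C4-C6 and a trans double bond at C2-C1.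

Every barrier below is computed at B3LYP-D3(BJ)/def2-SVP in the gas phase; no structure is optimised anew for the other kind of energy: geometries and harmonic frequencies are those of B3LYP-D3(BJ)/def2-SVP; a gap is called only where it is larger than 1.0 kcal/mol; the two barriers have the same kind of zero: the reactant at its lowest located minimum; for the free energies every molecule counts as an ideal gas at 1 atm and 298.15 K. The 4-bromophenyl member's barrier stands at 35.9 kcal/mol and the cyclobutyl member's at 39.7 kcal/mol in electronic energy; the gap is 3.8 kcal/mol, and the lower barrier is the 4-bromophenyl member's. In free energy one finds a barrier of 34.6 kcal/mol for the 4-bromophenyl member and of 37.6 kcal/mol for the cyclobutyl member; the gap is 3.0 kcal/mol, and the lower barrier is the 4-bromophenyl member's. Going from electronic energy to free energy, the barrier of the 4-bromophenyl member moves by -1.3 kcal/mol, that of the cyclobutyl member by -2.1 kcal/mol; the gap between the two, counted as the cyclobutyl member's barrier less the 4-bromophenyl member's, changes from +3.8 kcal/mol to +3.0 kcal/mol, by 0.8 kcal/mol. With 243 pairs of 139 reactions of this class counted, a gap moves by 0.3 kcal/mol in the median where a barrier moves by 1.7 kcal/mol (sizes alone), and by 0.7 kcal/mol or less in eight pairs of ten; 113 of the pairs have a gap that is called in electronic energy: in free energy the order is kept in 102 of these, turned round in none and too close to call in 11; this pair is one of those counted. If a further pair of this class is in question, the estimate of the gap in free energy is the gap in electronic energy, to within 0.7 kcal/mol in eight cases of ten; the barriers themselves move at least twice as far: 1.7 kcal/mol in the median against 0.3 kcal/mol; none of these numbers says how accurate the harmonic treatment is. Worked on this pair: a move of 0.8 kcal/mol, beyond the allowance of 0.7 kcal/mol; the 4-bromophenyl member has the lower barrier in electronic energy and in free energy alike: the order holds.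

How often such an estimate holds was counted on some computed cases of the class; for further cases it may hold less often.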